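`C/[CH:1]=[C:3](\C)[C:5](N)=[C:6](N)N`

The ring of four atoms in which the bonds change at the saddle point is made up of C1, C3, C5 and C6 in the reaction `C/[CH:1]=[C:3](\C)[C:5](N)=[C:6](N)N>>C[CH:1]1[C:6](N)(N)[C:5](N)=[C:3]1C`. The open chain on the left has double bonds at C3-C1 and C5-C6, linked through C5-C3. C1 bears a methyl group, C3 a second methyl group, C5 an amino group and C6 two amino groups. C1 and C6 are the two ends of this chain of four carbons, and they become bonded. On the right stands a four-membered carbon ring, with both amino groups of C6 still in place. C6-C1 forms as the new bond. C5-C6 drops to a single bond, C3-C1 drops to a single bond, and C5-C3 rises to a double bond.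

The saddle point and the minima on both sides were optimised at B3LYP-D3(BJ)/def2-SVP. Single points at B3LYP/def2-SVP, M06-2X/def2-TZVP and ωB97M-V/def2-TZVP rest on those geometries. How far does the barrier to this closure differ from one level to another, and what reaction energy belongs to each level? The level is B3LYP-D3(BJ)/def2-SVP in the gas phase and the energies are given in electronic energy, unless something else is named; a barrier is counted from the minimum at the reactant end of the path.

The first single point keeps the basis set of the optimisation. Going from B3LYP-D3(BJ)/def2-SVP to B3LYP/def2-SVP//B3LYP-D3(BJ)/def2-SVP, in electronic energy in the gas phase, moves the barrier, counted from the minimum at the reactant end of the path, by 0.7 kcal/mol, which counts as about the same. The second single point has another functional and another basis set. Going from B3LYP-D3(BJ)/def2-SVP to M06-2X/def2-TZVP//B3LYP-D3(BJ)/def2-SVP, in electronic energy in the gas phase, raises the barrier, counted from the minimum at the reactant end of the path, by 3.2 kcal/mol. The third keeps that basis set and takes a further functional. Going from B3LYP-D3(BJ)/def2-SVP to ωB97M-V/def2-TZVP//B3LYP-D3(BJ)/def2-SVP, in electronic energy in the gas phase, raises the barrier, counted from the minimum at the reactant end of the path, by 2.1 kcal/mol.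

Now the barriers themselves, starting from the level of the optimisation. The closure of the ring has a barrier of 34.3 kcal/mol in electronic energy above the minimum at the reactant end of the path at B3LYP-D3(BJ)/def2-SVP in the gas phase. The single point on the same basis set gives a barrier of 35.1 kcal/mol in electronic energy above the minimum at the reactant end of the path at B3LYP/def2-SVP//B3LYP-D3(BJ)/def2-SVP in the gas phase. The second single point puts the closure at a barrier of 37.6 kcal/mol in electronic energy above the minimum at the reactant end of the path at M06-2X/def2-TZVP//B3LYP-D3(BJ)/def2-SVP in the gas phase. The third gives it a barrier of 36.4 kcal/mol in electronic energy above the minimum at the reactant end of the path at ωB97M-V/def2-TZVP//B3LYP-D3(BJ)/def2-SVP in the gas phase.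

The two ends of the path remain, in the same order of levels. The ring closure carries a 5.9 kcal/mol reaction energy in electronic energy between the minima at the two ends of the path at B3LYP-D3(BJ)/def2-SVP in the gas phase. The first single point gives a 6.2 kcal/mol reaction energy in electronic energy between the minima at the two ends of the path at B3LYP/def2-SVP//B3LYP-D3(BJ)/def2-SVP in the gas phase. The second gives a 4.2 kcal/mol reaction energy in electronic energy between the minima at the two ends of the path at M06-2X/def2-TZVP//B3LYP-D3(BJ)/def2-SVP in the gas phase. The third gives a 2.1 kcal/mol reaction energy in electronic energy between the minima at the two ends of the path at ωB97M-V/def2-TZVP//B3LYP-D3(BJ)/def2-SVP in the gas phase.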